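Six atoms form the ring in which the bonds change at the saddle point of `FC(F)(F)/[CH:4]=[CH:6]/[CH:9]=[CH2:8].O=C1OCC[C:1]1=[CH2:3]>>O=C1OCC[C@@:1]12[CH2:8][CH:9]=[CH:6][C@H:4](C(F)(F)F)[CH2:3]2`: C1, C3, C4, C6, C9 and C8. C1 and C3 are the two ends of the double bond on the ring of `C=C1CCOC1=O`. C4, C6, C9 and C8 are the chain of four carbons in `[CH2:8]=[CH:9]/[CH:6]=[CH:4]/C(F)(F)F`, with the trifluoromethyl group on C4. The step drawn here, read from left to right, is a Diels-Alder reaction.

What has to change, going by the drawings? C8-C1 forms and C4-C3 forms. C9-C6 rises to a double bond, C8-C9 drops to a single bond, C6-C4 drops to a single bond, and C1-C3 drops to a single bond. The saddle point is exo.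

What must a careful reader ask of any barrier for this step? How high is it at the level that found the structures, how far does the number differ at other levels, and what of the energy of the whole step? The saddle point and the minima on both sides were optimised at B3LYP-D3(BJ)/def2-SVP, and each other level here is a single point on those structures. The level is B3LYP-D3(BJ)/def2-SVP in the gas phase, the energies are given in electronic energy and a barrier is counted from the separated molecules, unless something else is named.

Take the shifts before the barriers. Two levels share the basis set of the geometry's own level. For the first of them, from B3LYP-D3(BJ)/def2-SVP to PBE0-D3(BJ)/def2-SVP//B3LYP-D3(BJ)/def2-SVP the barrier, counted from the separated molecules, falls by 1.7 kcal/mol; both barriers are in electronic energy in the gas phase. For the second, from B3LYP-D3(BJ)/def2-SVP to ωB97X-D/def2-SVP//B3LYP-D3(BJ)/def2-SVP the barrier, counted from the separated molecules, rises by 4.0 kcal/mol; both barriers are in electronic energy in the gas phase. A different basis set enters next, and from B3LYP-D3(BJ)/def2-SVP to ωB97M-V/def2-TZVP//B3LYP-D3(BJ)/def2-SVP the barrier, counted from the separated molecules, rises by 7.0 kcal/mol; both barriers are in electronic energy in the gas phase. Two levels remain. With the first of these, from B3LYP-D3(BJ)/def2-SVP to B3LYP/6-31G(d)//B3LYP-D3(BJ)/def2-SVP the barrier, counted from the separated molecules, rises by 11.1 kcal/mol; both barriers are in electronic energy in the gas phase. With the second, from B3LYP-D3(BJ)/def2-SVP to M06-2X/6-311+G(d,p)//B3LYP-D3(BJ)/def2-SVP the barrier, counted from the separated molecules, rises by 4.1 kcal/mol; both barriers are in electronic energy in the gas phase.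

So how high are the barriers themselves? The geometry's own level carries a barrier of 10.4 kcal/mol at B3LYP-D3(BJ)/def2-SVP in the gas phase, in electronic energy, above the separated molecules. The two levels with its basis set carry a barrier of 8.7 kcal/mol at PBE0-D3(BJ)/def2-SVP//B3LYP-D3(BJ)/def2-SVP in the gas phase, in electronic energy, above the separated molecules and a barrier of 14.4 kcal/mol at ωB97X-D/def2-SVP//B3LYP-D3(BJ)/def2-SVP in the gas phase, in electronic energy, above the separated molecules. The next single point carries a barrier of 17.4 kcal/mol at ωB97M-V/def2-TZVP//B3LYP-D3(BJ)/def2-SVP in the gas phase, in electronic energy, above the separated molecules. The remaining two carry a barrier of 21.5 kcal/mol at B3LYP/6-31G(d)//B3LYP-D3(BJ)/def2-SVP in the gas phase, in electronic energy, above the separated molecules and a barrier of 14.5 kcal/mol at M06-2X/6-311+G(d,p)//B3LYP-D3(BJ)/def2-SVP in the gas phase, in electronic energy, above the separated molecules.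

What of the whole step, which ends in `O=C1OCC[C@@]12CC=C[C@H](C(F)(F)F)C2`? The calculation finds a -47.6 kcal/mol reaction energy at B3LYP-D3(BJ)/def2-SVP in the gas phase, in electronic energy, between the separate, relaxed molecules of the two sides. In the same order of levels come a -57.7 kcal/mol reaction energy at PBE0-D3(BJ)/def2-SVP//B3LYP-D3(BJ)/def2-SVP in the gas phase, in electronic energy, between the separate, relaxed molecules of the two sides and a -55.7 kcal/mol reaction energy at ωB97X-D/def2-SVP//B3LYP-D3(BJ)/def2-SVP in the gas phase, in electronic energy, between the separate, relaxed molecules of the two sides, then a -48.7 kcal/mol reaction energy at ωB97M-V/def2-TZVP//B3LYP-D3(BJ)/def2-SVP in the gas phase, in electronic energy, between the separate, relaxed molecules of the two sides. The last two are a -36.0 kcal/mol reaction energy at B3LYP/6-31G(d)//B3LYP-D3(BJ)/def2-SVP in the gas phase, in electronic energy, between the separate, relaxed molecules of the two sides and a -49.4 kcal/mol reaction energy at M06-2X/6-311+G(d,p)//B3LYP-D3(BJ)/def2-SVP in the gas phase, in electronic energy, between the separate, relaxed molecules of the two sides.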